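I start from the reaction as drawn: `Cc1ccc([C:9](/[CH:1]=[C:8](/C)[O:7][CH:6]=O)=[O:4])cc1>>Cc1ccc(/[C:9](=[CH:1]/[C:8](C)=[O:7])[O:4][CH:6]=O)cc1`. C6 is a formyl carbon. It carries one hydrogen and a doubly bonded oxygen, and O7 ties it to C8. C8 bears a methyl group. C9 bears a para-methylphenyl ring and the ketone oxygen O4. C1 sits between C8 and C9 and carries one hydrogen.

I commit to the bond changes. O4-C6 forms. O7-C6 breaks. C1-C8 drops to a single bond. C9-C1 rises to a double bond. O4-C9 drops to a single bond. C8-O7 rises to a double bond. The formyl group moves from O7 to O4.

As drawn, from left to right, this step is a 1,5-shift of an acyl group between the two oxygens of an enol ester of a 1,3-dicarbonyl compound.

What would one expect from these structures alone? The forecaster reasoned that O4 would act as the nucleophile. It thought that O4 would attack the electrophilic carbon C6 through a lone pair. C6 should then pyramidalize, and its own carbonyl oxygen should take up negative charge. The forecaster expected O7-C6 to lengthen only afterward. That would make O4-C6 the bond to change before O7-C6. It concluded that one transition state should carry a hidden tetrahedral region on the descent, which would give two stages on one barrier. The forecaster judged that the two ends would lie close in energy, and that would put the transition state in the middle of the path. It guessed the height of the barrier from the formyl group and its good preorganization.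

Now I follow the path. What follows is electronic energy at B3LYP-D3(BJ)/def2-SVP in the gas phase wherever nothing else is named, with each barrier counted from the minimum at the reactant end of the path. The charges are IAO charges and the bond orders are of Wiberg's kind, in the IAO basis. My two bonds to watch are O4-C6 and O7-C6. At 3% of the stretch of the path in which the bonds change the electronic energy at B3LYP-D3(BJ)/def2-SVP in the gas phase is 1.7 kcal/mol above the minimum at the reactant end of the path, with O4-C6 at 2.34 Å (bond order 0.07), O7-C6 at 1.39 Å (0.95).

Where does the transition state lie? The transition state comes at 54% of the stretch of the path in which the bonds change. The blind forecast that the transition state would be central holds: judged by how far the bond changes have come, the transition state is central.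

How high does the saddle stand? The calculation gives a 10.1 kcal/mol barrier in electronic energy above the minimum at the reactant end of the path at B3LYP-D3(BJ)/def2-SVP in the gas phase. Next to it stands an 11.3 kcal/mol barrier in electronic energy above the minimum at the reactant end of the path at ωB97M-V/def2-TZVP//B3LYP-D3(BJ)/def2-SVP in the gas phase. On the height, the blind forecast of 21.0 kcal/mol for the barrier in electronic energy above the minimum at the reactant end of the path at B3LYP-D3(BJ)/def2-SVP in the gas phase lies 10.9 kcal/mol over the calculated value.

I check each bond in turn. O4-C6 is half changed at 52% of the stretch of the path in which the bonds change. O7-C6 is half changed at 55% of that stretch. Turning to the sequence, the blind forecast that O4-C6 would change before O7-C6 along the path stays open: the calculation does not settle it.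

And the shape of the whole path? The forecast that the path would run in two stages does not hold: along the path the bonds change in one stage.

I go on to the same two bonds, O4-C6 and O7-C6, at the next point. At 76% of the stretch of the path in which the bonds change the electronic energy at B3LYP-D3(BJ)/def2-SVP in the gas phase is 5.6 kcal/mol above the minimum at the reactant end of the path, with O4-C6 at 1.46 Å (bond order 0.83), O7-C6 at 2.02 Å (0.21). The point at 76% of that stretch is not the path's end: its energy stands 5.4 kcal/mol above the minimum at the product end of the path. In the calculation the step has a reaction energy in electronic energy between the minima at the two ends of the path at B3LYP-D3(BJ)/def2-SVP in the gas phase that comes to 0.2 kcal/mol.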